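Which groups sit on the reacting atoms in `C/[N:8]=[CH:2]/[O:1][c:3]1ccc(F)cn1>>C[N:8]([CH:2]=[O:1])[c:3]1ccc(F)cn1`? On the left, N8 carries a methyl group, and C2 carries one hydrogen beside its bonds to N8 and O1. O1 links C2 to C3, a carbon of the pyridine ring. C3 has the ring nitrogen as one neighbour, and the ring carbon para to C3 bears fluorine.

The step drawn here, read from left to right, is a Chapman rearrangement.

What is each molecule? The molecule on the left is an imidate: the ring is attached through O1 to C2, and C2 is double-bonded to N8. The molecule on the right is a formamide on the fluoropyridine ring: N8 is bonded to the methyl group, to C3 and to C2, and C2 is double-bonded to O1, which has no other bond.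

Which bonds are new on the product side, and which are gone? C3-N8 forms, and C3-O1 breaks. In the same step C2-N8 drops to a single bond, and O1-C2 rises to a double bond.

By reaction energy is meant the difference between the reactant and the product, each at its lowest located minimum; the comparison is of electronic energies in the gas phase; only the level of the energy changes: the geometries are those of B3LYP-D3(BJ)/def2-SVP.

For this step the calculation gives a reaction energy of -23.8 kcal/mol at B3LYP-D3(BJ)/def2-SVP and of -21.6 kcal/mol at ωB97M-V/def2-TZVP: a shift of +2.2 kcal/mol.

Among the 151 steps counted for this class, the shift has its median at +1.2 kcal/mol; 0.0 kcal/mol to +2.1 kcal/mol holds eight of ten; among those counted, this step lies over that span.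

Given a further step of the class, its reaction energy at B3LYP-D3(BJ)/def2-SVP plus 1.2 kcal/mol stands for the one at ωB97M-V/def2-TZVP; the margin is 1.2 kcal/mol, as far as that span reaches from the median; what the margin covers is the shift's spread among the counted steps, not the error of either level.

For this step the rule yields -23.8 kcal/mol plus 1.2 kcal/mol, that is -22.6 kcal/mol, where ωB97M-V/def2-TZVP gives -21.6 kcal/mol; 1.0 kcal/mol apart, inside the margin; a step beyond the span's end nearer the median can still lie inside the margin, which is the span's longer side.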